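A: What does this ylide do with this aldehyde, and how high is the barrier?

B: Take the groups as drawn, one reacting atom at a time, in `C/[N+:1]([CH2-:2])=[CH:4]/C#N.C[C:5](C=O)=[CH2:9]>>C[N:1]1[CH2:2][C@:5](C)(C=O)[CH2:9][C@@H:4]1C#N`. N1 carries the formal plus charge and a methyl group. C2 is a methylene carbon bonded to N1, and it carries the formal minus charge. C4 stands on the other side of N1, joined to it by a double bond, and it bears the cyano group and one hydrogen. That gives a chain of three atoms, C2, N1 and C4, with a carbon at each end. Now look at the other molecule. C5 bears a methyl group and the formyl group, and C9 is the unsubstituted methylene end of the double bond C5-C9. So the chain has two carbon ends, and the double bond has two carbon ends to offer them.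

Which end goes to which? The product answers that. In it, C4 is joined to C9, so the carbon with the cyano group meets the methylene end of the aldehyde. C2 is joined to C5, so the methylene of the ylide meets the carbon with the methyl and formyl groups. The bonds C4-C9 and C2-C5 form in the same step, and N1-C4 and C5-C9 drop to single bonds. The bond C2-N1 is drawn single on both sides. The formal charges are gone in `C[N:1]1[CH2:2][C@:5](C)(C=O)[CH2:9][C@@H:4]1C#N`, a five-membered ring of one nitrogen and four carbons. The methyl group stays on the nitrogen, and the formyl group stays intact as drawn. C5 now carries four carbon neighbours, and both C5 and C4 are stereocentres as drawn. The transition state of this step has the exo shape, with the formyl group s-trans to the reacting double bond C5-C9. So how high is the pass to that structure?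

No structure was relaxed in a solvent: each number there rests on single points at the gas-phase geometries and is set against the gas phase; energies are electronic, at B3LYP-D3(BJ)/def2-SVP, the barrier counted from the complex of the two partners; 0.5 kcal/mol or less counts as about the same. The calculation gives this step a barrier of 5.9 kcal/mol in the gas phase. For acetonitrile, the conductor-like model lowers the barrier by 0.4 kcal/mol; SMD lowers it by 0.1 kcal/mol: both count as about the same as in the gas phase. For toluene, the conductor-like model lowers the barrier by 0.1 kcal/mol; SMD raises it by 0.2 kcal/mol: both count as about the same as in the gas phase. In the conductor-like model the barrier comes out about the same in acetonitrile and in toluene: 0.3 kcal/mol apart. By charge is meant the IAO charge. The labelled atoms are N1, C2 and C4 of the ylide and C5 and C9 of the aldehyde as drawn: at them C4-C9 and C2-C5 form, and N1-C4 and C5-C9 drop to single bonds. At the transition state the labelled atoms bear 0.16 e less charge, signs aside, than at the reactant end of the path. Take 100 steps computed alike whose labelled atoms bear over 0.10 e less charge, signs aside, at the transition state: acetonitrile in the conductor-like model lowers the barrier in 31 of them, leaves it about the same in 37 and raises it in 32; this step is among the 37 with about the same barrier; in SMD acetonitrile leaves this step's barrier about the same.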